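`C[C:7](=[O:6])[CH2:2][B:5](Cl)Cl`

A: As drawn, both molecules share one skeleton. The methylene C2 stands between boron B5 and the carbonyl carbon C7, and O6 is the carbonyl oxygen on C7. The change sits directly on B5, an atom that gains one bond and loses another: two chlorines in the chloro member `C[C:7](=[O:6])[CH2:2][B:5](Cl)Cl`, two methylthio groups in the methylthio member `CSB(CC(C)=O)SC`.

B: What has to happen in each?

A: B5-O6 forms and B5-C2 breaks. C2-C7 rises to a double bond, and C7-O6 drops to a single bond.

B: What would one expect from the structures alone?

A: The forecaster reasoned that the barrier would hang chiefly on how readily boron accepts the oxygen lone pair. It argued that the two chlorines would leave boron strongly Lewis acidic. Sulfur lone pairs should partly fill the empty boron orbital and reduce that acidity. The forecaster expected a somewhat stronger carbon-boron bond in the methylthio member as well. It concluded that the chloro member would have the lower barrier. It reasoned that both boron centres would remain three-coordinate and that this would limit the gap. Barriers are counted from the reactant at its lowest located minimum; unless something else is named they are given in electronic energy, in the gas phase, at ωB97M-V/def2-TZVP//B3LYP-D3(BJ)/def2-SVP. On the order of the two members, the blind forecast that the chloro member would have the lower barrier holds: the barrier in electronic energy above the reactant at its lowest located minimum at ωB97M-V/def2-TZVP//B3LYP-D3(BJ)/def2-SVP in the gas phase for the chloro member, 10.9 kcal/mol, is lower than that for the methylthio member, 24.3 kcal/mol. The blind forecast of 5.0 kcal/mol for the gap by which the chloro member would lie below the other, both barriers taken in electronic energy above the reactant at its lowest located minimum at ωB97M-V/def2-TZVP//B3LYP-D3(BJ)/def2-SVP in the gas phase, came out 8.4 kcal/mol too small.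

B: How do the two barriers stand, from one member to the other?

A: In the calculation, the barrier in electronic energy above the reactant at its lowest located minimum at ωB97M-V/def2-TZVP//B3LYP-D3(BJ)/def2-SVP in the gas phase of the chloro member lies 13.4 kcal/mol below that of the methylthio member.

B: Now the transition states. Where do you look?

A: The group sits on B5. The next bond to ask about is B5-O6. The bond orders are of Wiberg's kind, in the IAO basis, at B3LYP-D3(BJ)/def2-SVP. B5-O6 at the transition state of the chloro member, 1.49 Å, is shorter than that bond at the transition state of the methylthio member, 1.53 Å.

B: And the bond that breaks?

A: The two members are about the same in the B5-C2 distance, the share of its change in bond order that B5-O6 has made and the share of its change in bond order that B5-C2 has made, all at the transition state.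

B: Within each member, how do the two bonds stand?

A: B5-O6 is further along than B5-C2 at the transition state of the chloro member, and B5-O6 is further along than B5-C2 at the transition state of the methylthio member. The transition state is central in both members.

B: Where does the step end?

A: Between the two sides of the step, the reaction energy in electronic energy between the separate, relaxed molecules of the two sides at ωB97M-V/def2-TZVP//B3LYP-D3(BJ)/def2-SVP in the gas phase for the chloro member, -14.3 kcal/mol, is lower than that for the methylthio member, -7.9 kcal/mol.

B: And at the level of the geometries?

A: There, the barrier in electronic energy above the reactant at its lowest located minimum at B3LYP-D3(BJ)/def2-SVP in the gas phase for the chloro member, 13.3 kcal/mol, is lower than that for the methylthio member, 27.7 kcal/mol.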